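`CO[C:3]([C+:6](C)[CH:4]=[CH2:2])=[CH2:7]`

The new bond to make is C2-C7, between the two methylene ends, and we write the step on the board with its labels: `CO[C:3]([C+:6](C)[CH:4]=[CH2:2])=[CH2:7]>>CO[C:3]1=[C:6](C)[CH+:4][CH2:2][CH2:7]1`. We find no bond that has to break outright. C2-C4 drops to a single bond, and C3-C7 drops to a single bond.

Let us read the left side slowly. In the reactant, `[CH2:2]=[CH:4][C+:6](C)[C:3](=[CH2:7])OC`, C2 is bonded to C4, C4 to C6, C6 to C3 and C3 to C7, so the chain of carbons has C2 at one end and C7 at the other. The formal positive charge stands on C6, which also carries a methyl group, and C3 carries the methoxy group.

Now the right side. In the product, `CO[C:3]1=[C:6](C)[CH+:4][CH2:2][CH2:7]1`, the formal positive charge stands on C4, and C3 and C6 are joined by a double line. The drawing has a single line between C4 and C6 on both sides. The product as drawn holds a five-membered ring, with the methoxy group and the methyl group on the two carbons of its double bond.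

The step drawn here, read from left to right, is a 4 pi electrocyclic ring closure of a pentadienyl cation.

What is open for us is where the transition state sits, how high it stands, and how long C2-C7 is at the places where we stop. We walk from the reactant end, and two conventions go on the board. Throughout, barriers are counted from the minimum at the reactant end of the path; unless something else is named they are given in electronic energy, in the gas phase, at B3LYP-D3(BJ)/def2-SVP. For C2-C7 and its neighbours, the bond orders are of Wiberg's kind, in the IAO basis and the charges are IAO charges. The path runs in one stage.

How far apart do C2 and C7 stand at our first stop? 25% into the stretch of the path in which the bonds change, the electronic energy at B3LYP-D3(BJ)/def2-SVP in the gas phase stands at 3.6 kcal/mol above the minimum at the reactant end of the path; C2-C7 is 2.52 Å long (bond order 0.26).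

Where does the transition state lie? The transition state lies at 31% of the stretch of the path in which the bonds change.

How far has the bond change come there? Judged by how far the bond change has come at the transition state, 24% (under 40% early, over 60% late), the transition state is early; the per cent of the stretch says where it lies on the way, which is another measure.

How high is the barrier? On this path we have a barrier in electronic energy above the minimum at the reactant end of the path at B3LYP-D3(BJ)/def2-SVP in the gas phase that comes to 3.9 kcal/mol. Beside it stands a barrier in electronic energy above the minimum at the reactant end of the path at ωB97M-V/def2-TZVP//B3LYP-D3(BJ)/def2-SVP in the gas phase that comes to 3.7 kcal/mol.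

Then we return to C2 and C7, the two methylene ends, at our second stop. 73% into the stretch of the path in which the bonds change, the electronic energy at B3LYP-D3(BJ)/def2-SVP in the gas phase stands at 12.7 kcal/mol below the minimum at the reactant end of the path; C2-C7 is 1.94 Å long (bond order 0.78). The point at 73% of that stretch is not the path's end: its energy stands 28.1 kcal/mol above the minimum at the product end of the path. The calculation gives a -40.8 kcal/mol reaction energy in electronic energy between the minima at the two ends of the path at B3LYP-D3(BJ)/def2-SVP in the gas phase.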